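On the drawing `F[C:3]([CH:7]=[CH2:6])=[CH2:9].COC(=O)[C:1](SC)=[CH2:8]>>COC(=O)[C@:1]1(SC)[CH2:9][C:3](F)=[CH:7][CH2:6][CH2:8]1`, two bonds have to be made: C6-C8 forms between the methylene ends C6 and C8, and C9-C1 forms between the methylene end C9 and the substituted alkene carbon C1. Among the old bonds, C3-C9 drops to a single bond, C6-C7 drops to a single bond, C8-C1 drops to a single bond, and C7-C3 rises to a double bond. The molecule that holds C3, C6, C7 and C9 is an open-chain diene, with C3 and C7 as its inner carbons. A fluorine atom stands on C3, next to C9, and C7 carries one hydrogen. The other molecule is the dienophile, an alkene with its methylene end at C8. Its second alkene carbon, C1, bears a methylthio group and a methoxycarbonyl group. At the transition state the reacting atoms form a ring of six atoms, on the endo path, with the carbonyl group on C1 s-cis. What is new in the product is a ring of six carbons, with C1 now a ring carbon bearing both of its groups and fluorine on the alkene carbon C3.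

The numbers of 32 reactions of our own computing, each, as drawn, a Diels-Alder reaction, stand together on a card (a summary in numbers, counted over reactions of one class) of this reaction's class; these reactions all pair itaconic anhydride with a 1-substituted or 2-substituted open-chain diene, or a monosubstituted or 1,1-disubstituted alkene with a 2-substituted one; the card takes, of each reaction, the path that puts the dienophile's carbonyl group on its double bond endo (under the diene, towards its two inner carbons) and places the carbon that bears it 1,3 to the diene's substituted carbon on the new ring. At ωB97M-V/def2-TZVP//B3LYP-D3(BJ)/def2-SVP in the gas phase, all energies are electronic; a barrier counts from the separated molecules. The card's median barrier is 17.0 kcal/mol, and eight of ten of its barriers lie between 14.7 kcal/mol and 19.2 kcal/mol. Tried on its own members, each left out in turn, the median of the others misses the calculated barrier by 1.8 kcal/mol on the mean; 59% of these estimates lie within two kcal/mol. The estimate for this reaction is 16.7 kcal/mol: the median of the members beside it. Calculated, this reaction's barrier is 21.4 kcal/mol. The range of eight in ten of the card's barriers has this one over its upper end. The estimate missed by 4.7 kcal/mol, too low; that is larger than the card's mean error of 1.8 kcal/mol. For the two forming bonds the card keeps two counts: one of the shorter and one of the longer in each reaction; at the saddle point, in eight of ten of the card's reactions the shorter forming bond (C6-C8 here) measures between 2.03 Å and 2.13 Å; the card's estimate is 2.09 Å, the calculated length 1.94 Å; in eight of ten of the card's reactions the longer forming bond (C9-C1 here) measures between 2.41 Å and 2.57 Å; the card's estimate is 2.48 Å, the calculated length 2.77 Å.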